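What has to happen to the bonds in `C[C:10]#[N+:8][CH-:6]/[CH:9]=[C:3](/c1cccc(C(F)(F)F)c1)[CH3:5]>>C/[CH:10]=[N:8]/[CH:6]=[CH:9]\[C:3](c1cccc(C(F)(F)F)c1)=[CH2:5]`, and how high is the barrier of this step?

Start with the two bonds drawn as made and broken: H5-C10 forms and H5-C5 breaks. As drawn, from left to right, this step is a [1,6] shift of hydrogen from a methyl group, cis to the dipole on the far carbon of the vinyl group, to the nitrile carbon of a C-vinyl nitrile ylide, giving a 2-azatriene.

Take the left side atom by atom. C10, the nitrile carbon, carries a methyl group and holds no hydrogen. N8 bears the formal positive charge of the ylide, and C6, with its one hydrogen, bears the formal negative charge. C6 is joined to C9, the near carbon of the vinyl group. C3, the far carbon, carries a phenyl ring with a trifluoromethyl group in the meta position, and it also carries the methyl carbon C5, which holds H5.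

Now go across to the right side. H5 passes from C5 to C10, leaving C5 as a methylene end with two hydrogens, while C10 ends up with one hydrogen and its methyl group. Along the chain, C5-C3 rises to a double bond, C3-C9 drops to a single bond, and C9-C6 rises to a double bond. The link between the nitrile carbon and its nitrogen, drawn triple on the left, is drawn double on the right. The product carries no formal charge.

One level serves throughout, B3LYP-D3(BJ)/def2-SVP, and the energies are electronic; nothing was optimised in a solvent model: the gas-phase geometries are kept, and the energy in such a model is computed on them as they are; a barrier is counted from the reactant at its lowest located minimum. This step has a barrier of 12.7 kcal/mol in the gas phase and one of 13.3 kcal/mol in a conductor-like polarizable continuum model of toluene: the change of medium shifts the barrier by +0.6 kcal/mol. Among the steps counted for the class, 166 in all, the shift of the barrier has +0.6 kcal/mol as its median and +0.4 kcal/mol to +0.8 kcal/mol as the span of eight in ten; this step is one of the counted; it lies within that span. When a further step of the class is taken up, its barrier in the gas phase plus 0.6 kcal/mol stands for the one in the conductor-like model of toluene; the margin that goes with the estimate is 0.2 kcal/mol, the farthest that the span runs from its median; such a margin leaves the continuum model's own error aside. Put to this step, the rule gives 12.7 kcal/mol plus 0.6 kcal/mol, or 13.3 kcal/mol: to the tenth the barrier computed in the conductor-like model of toluene; the barrier in the gas phase, left as it is, lies 0.6 kcal/mol from the value computed in the conductor-like model of toluene.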